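`C[C:5]1(C)[CH:1]=[CH:7][CH:2]=[CH:4][S:8]1>>C[C:5](C)=[CH:1]/[CH:7]=[CH:2]\[CH:4]=[S:8]`

`C[C:5]1(C)[S:8][CH:4]=[CH:2][CH:7]=[C:1]1Oc1ccccc1>>C[C:5](C)=[C:1](Oc1ccccc1)/[CH:7]=[CH:2]\[CH:4]=[S:8]`

The pair shown is made of two reactions of a single class: each time, from left to right as drawn, a six-electron ring opening of a 2H-thiopyran, in which the bond from sulfur to the saturated ring carbon breaks, to an open-chain thiocarbonyl compound with a cis middle double bond.

The single change between the two structures is the group on C1: a hydrogen atom in the hydrogen member, a phenoxy group bound through its oxygen atom in the phenoxy member. The left-hand side of each reaction is a six-membered ring of five carbon atoms and one sulfur atom. In that ring S8 is bonded to C4 and to C5, C5 bears two methyl groups, and the double bonds lie between C1 and C7 and between C2 and C4. The right-hand side of each reaction is an open chain, with S8 at one end and C5 with its two methyl groups at the other. S8-C5 breaks, which opens the ring. C5-C1 rises to a double bond, C7-C2 rises to a double bond, and S8-C4 rises to a double bond. C1-C7 drops to a single bond, and C2-C4 drops to a single bond. The changed group sits directly on C1, an atom whose bonds change. On the left-hand side C1 is a ring atom next to C5 and double-bonded to C7. On the right-hand side C1 is a chain atom double-bonded to C5 and single-bonded to C7. S8 lies two bonds from C1 on the left-hand side and four bonds from it on the right-hand side.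

A difference of 1.0 kcal/mol or less is too close to call; above that, the lower reaction energy is the more negative or less positive one; the structures of reactants and products were optimised once, at B3LYP-D3(BJ)/def2-SVP, and both levels use them; gas phase and electronic energy are common to the four reaction energies; either member's reaction energy is a difference between the reactant and the product, each at its lowest located minimum: right-hand side less left-hand side. Taken at B3LYP-D3(BJ)/def2-SVP, the reaction energy is 10.9 kcal/mol in the hydrogen member's case and 13.8 kcal/mol in the phenoxy member's; the hydrogen member's reaction energy is the lower of the two, by 2.9 kcal/mol. At B3LYP-D3(BJ)/def2-TZVP the reaction energy of the hydrogen member is 10.0 kcal/mol and that of the phenoxy member 13.0 kcal/mol: the hydrogen member is lower in reaction energy by 3.0 kcal/mol. The difference, the phenoxy member's reaction energy less the hydrogen member's, is itself a reaction energy: that of a formal exchange, the phenoxy member's reaction run forwards and the hydrogen member's run backwards. Putting B3LYP-D3(BJ)/def2-TZVP in place of B3LYP-D3(BJ)/def2-SVP shifts the hydrogen member's reaction energy by -0.9 kcal/mol and the phenoxy member's by -0.8 kcal/mol: the difference goes from +2.9 kcal/mol to +3.0 kcal/mol, a change of 0.1 kcal/mol. Within the class (263 counted pairs from 242 reactions), a reaction energy shifts by 0.6 kcal/mol in the median, a difference by 0.4 kcal/mol (sizes only); eight in ten differences change by 0.7 kcal/mol at most; ranking is possible at B3LYP-D3(BJ)/def2-SVP for 222 pairs: at B3LYP-D3(BJ)/def2-TZVP the ranking comes out the same in 216, opposite in none, too close to call in 6; the pairs counted for the class include this pair. Looking ahead to the next pair of this class, no correction is applied: the difference at B3LYP-D3(BJ)/def2-SVP is taken over at B3LYP-D3(BJ)/def2-TZVP, and eight times out of ten that misses by 0.7 kcal/mol or less; of the 222 ranked pairs the ranking survives in 216; for a single reaction energy the median shift is 0.6 kcal/mol: above a difference's 0.4 kcal/mol, yet under twice that; what is measured is the change of level, not the error of either level. This pair's own difference changes by 0.1 kcal/mol between the two settings, within the rule's 0.7 kcal/mol; and the hydrogen member keeps the lower reaction energy from B3LYP-D3(BJ)/def2-SVP to B3LYP-D3(BJ)/def2-TZVP.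

How often such an estimate holds was counted on some computed cases of the class; for further cases it may hold less often.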